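In the drawn structures `C[N+:10](=[CH2:7])[CH-:6]/[CH:4]=[C:8](/c1cccc(F)c1)[CH3:9]>>C[N:10]([CH3:7])/[CH:6]=[CH:4]\[C:8](c1cccc(F)c1)=[CH2:9]`, C9 is a methyl carbon on C8, and C8 also carries a meta-fluorophenyl group and a double bond to C4. At the other end of the chain, C7 is a methylene carbon doubly bonded to N10, which bears a positive formal charge and a methyl group, while C6, also on N10, bears a negative formal charge and a single hydrogen and is joined to C4. The step drawn here, read from left to right, is a [1,6] shift of hydrogen from a methyl group, cis to the dipole on the far carbon of the vinyl group, to the methylene end of a vinyl azomethine ylide, giving an N-methyl-1-aminodiene. The hydrogen H9 is one of the three on C9, and C7 starts with two hydrogens of its own. H9-C9 breaks and H9-C7 forms. C9-C8 rises to a double bond and C4-C6 rises to a double bond; C8-C4 drops to a single bond and N10-C7 drops to a single bond. The product `[CH2:9]=[C:8](/[CH:4]=[CH:6]\[N:10](C)[CH3:7])c1cccc(F)c1` is neutral: N10 bears two methyl groups, C7 now being one of them, and C9 is a terminal methylene carbon. Counted from the reactant at its lowest located minimum: electronic energies, gas phase, geometries from B3LYP-D3(BJ)/def2-SVP throughout. From B3LYP-D3(BJ)/def2-SVP to B3LYP-D3(BJ)/def2-TZVP this step's barrier goes from 6.5 kcal/mol to 8.8 kcal/mol: by +2.3 kcal/mol. In its class 127 steps are computed alike, median move +2.2 kcal/mol; the middle eight tenths reach from +1.8 kcal/mol to +2.5 kcal/mol: this step lies inside that span. The class's median added to the barrier at B3LYP-D3(BJ)/def2-SVP estimates the barrier at B3LYP-D3(BJ)/def2-TZVP for a next step computed alike, 0.4 kcal/mol being the allowance: eight of ten or more of the counted steps lay inside. Taken as it is, this step's barrier at B3LYP-D3(BJ)/def2-SVP misses the one at B3LYP-D3(BJ)/def2-TZVP by 2.3 kcal/mol; after the median is added the sum, 8.7 kcal/mol, stands 0.1 kcal/mol away, within the allowance. This step is one of the 127 steps counted.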